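Which bonds between labelled atoms have to be made and broken in `O=C[C@H]1[C@H](C(F)(F)F)[C@@H:7]2[C:9](=O)[O:3][C@H:8]1[CH:2]=[CH:6]2>>O=[C:9]=[O:3].O=C[C@H]1[C@H](C(F)(F)F)[CH:7]=[CH:6][CH:2]=[CH:8]1`, and what is each molecule on the two sides?

The step drawn here, read from left to right, is a retro-Diels-Alder loss of carbon dioxide from the bicyclic adduct of a 2-pyrone and an alkene.

The two bonds that break are C7-C9 and C8-O3, and no bond forms between atoms that stand apart in the reactant. The reactant is a bicyclic lactone with C7 and C8 as its bridgeheads, each carrying one hydrogen. Three bridges of two atoms join them: the lactone bridge of C9 and O3, the alkene bridge of C2 and C6, and a saturated bridge of two unlabelled carbons. C7 is bonded to the carbonyl carbon C9, and C8 is bonded to the ring oxygen O3. C9 carries a second oxygen as its carbonyl oxygen. In the saturated bridge, the carbon next to C8 bears a formyl group and the carbon next to C7 bears a trifluoromethyl group, and each of these two carbons carries one hydrogen. One product is carbon dioxide, made up of C9, O3 and the carbonyl oxygen, and in it O3-C9 rises to a double bond. The other product is a cyclohexadiene, a six-membered ring of carbon atoms. In that ring C7-C6 rises to a double bond, C2-C8 rises to a double bond, and C6-C2 drops to a single bond.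

The geometries are those optimised in the gas phase, and a solvent model enters by single-point energies on them; every barrier is taken from the reactant at its lowest located minimum; every barrier here is an electronic energy at B3LYP-D3(BJ)/def2-SVP. For this step a barrier of 32.9 kcal/mol in the gas phase stands beside one of 31.1 kcal/mol in a conductor-like polarizable continuum model of acetonitrile; that makes a shift of -1.8 kcal/mol. With 400 steps of this class counted, the median of the shifts is -1.8 kcal/mol, and -2.4 kcal/mol to -0.8 kcal/mol is the span of eight in ten; this step belongs to those counted and lies within that span. Where a further step of this class comes in, the barrier in the gas phase less 1.8 kcal/mol serves as the estimate of the one in the conductor-like model of acetonitrile, in most cases within 1.0 kcal/mol, the farthest that the span runs from its median; the margin speaks of the shift alone and leaves open whether the continuum model is right; with 1.0 kcal/mol of margin on 1.8 kcal/mol, eight cases of ten share the sign of the shift, while its size runs from -2.4 kcal/mol to -0.8 kcal/mol. For the step at hand, 32.9 kcal/mol less 1.8 kcal/mol gives 31.1 kcal/mol, the very value computed in the conductor-like model of acetonitrile, to the tenth; the barrier in the gas phase, left as it is, lies 1.8 kcal/mol from the value computed in the conductor-like model of acetonitrile.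

How often such an estimate holds was counted on some computed cases of the class; for further cases it may hold less often.

This step's gas-phase barrier is better taken from ωB97M-V/def2-TZVP, which on the same geometries gives 40.0 kcal/mol.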